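The drawing `[CH3:5][N:4]([c:1]1nnc(s1)-c1cccc(c1)F)[C:3](=[O:2])[c:6]1ccc(Cl)cc1`, case A, opens at a fluorophenyl ring, whose fluorine sits meta to the link onward. That link leads to a thiadiazole ring, which holds a sulfur atom and a pair of adjacent nitrogen atoms, and the path ends at its carbon C1. C1 is bonded to the amide nitrogen N4, which also carries the methyl carbon C5. The moving bond C3-N4 leads to the carbonyl carbon C3, which holds O2 and, through C6, a chlorophenyl ring.

The drawing `C(N)(=O)CCn1c(nc2c1cc[c:9](c2)[N:8]([C:10](=[O:7])[CH:12]1CCCCC1)[CH3:11])N`, case B, opens at a primary amide, and a short methylene chain leads from it to a ring nitrogen of an aminobenzimidazole. The benzene part of that fused system holds C9, which is bonded to N8. N8 bears the methyl carbon C11 and the carbonyl carbon C10, and C10 holds O7 and, through C12, a cyclohexane ring.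

The drawing `c1c(=O)c2ccc(cc2[o:18][c:15]1[C:16]([NH:20][c:19]1[nH:14]nnn1)=[O:13])C`, case C, opens at the methyl group on the benzene part of a chromone. Across the fused system, the ring oxygen O18 stands beside C15, which carries the carbonyl carbon C16 with its oxygen O13. C16 is bonded to N20, which bears H20 and joins a tetrazole ring at C19. H14 sits on the ring nitrogen beside C19.

Each shows a rotation around the bond from carbon to nitrogen in an N-aryl amide. How do the barriers rank, from lowest to highest? Both energies and geometries were obtained with the neural network potential OrbMol v2.

The geometry of each path comes first. At the outset C1 of case A stands on the side of O2, and at the finish C5 does. At the outset C3-N4 of case A is 1.38 Å, at the top 1.45 Å, at the finish 1.38 Å. A turn about C3-C6 of case A comes with the motion, and a turn about N4-C1 of case A comes with the motion.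

C11 and C9 of case B trade places: C11 is on the side of O7 at the outset, C9 at the finish. C10-N8 of case B goes from 1.37 Å at the outset to 1.45 Å at the top and to 1.37 Å at the finish. A turn about C10-C12 of case B comes with the motion. The potential was fitted to ωB97M-V with def2-TZVPD.

At the outset C19 of case C stands on the side of O13, and at the finish H20 does. C16-N20 of case C goes from 1.36 Å at the outset to 1.44 Å at the top and to 1.38 Å at the finish. The distance H20···O18 of case C moves from 2.2 Å through 3.3 Å at the top to 3.7 Å. At the outset H14···O13 of case C is 2.2 Å, at the top 3.3 Å, at the finish 4.2 Å. A turn about C15-C16 of case C comes with the motion, and the group joined through N20-C19 of case C turns as well.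

The energies now answer the question. The measure is gas-phase electronic energy, from the first minimum. The path crosses a saddle point 11.9 kcal/mol above the start for case A. One starting conformer of each molecule was followed. The second path passes over a 17.7 kcal/mol barrier for case B. The last path requires a climb of 23.5 kcal/mol to the saddle point for case C. Ranked by rising barrier: case A, case B, case C. Counted from the start, the final form of case A is 2.8 kcal/mol higher, and counted from the start, the final form of case B is 7.8 kcal/mol higher. A single transition state was computed in each molecule, and others may exist. The step of case C ends 10.5 kcal/mol above its start. These are different molecules, so a gap in barrier need not come from the axis alone.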